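Look at the groups around the reacting atoms in the reaction in front of you: `CC(=O)/[CH:9]=[N+:4](/C)[CH2-:5].CC(=O)O[CH:1]=[CH2:7]>>CC(=O)O[C@@H:1]1[C@H:9](C(C)=O)[N:4](C)[CH2:5][CH2:7]1`. As drawn, from left to right, this step is a 1,3-dipolar cycloaddition of an azomethine ylide to an alkene. What sits on the ylide `[CH2-:5]/[N+:4](C)=[CH:9]\C(C)=O`? C9 carries an acetyl group and one hydrogen, and it is double-bonded to N4, the atom with the formal positive charge; N4 also bears a methyl group. C5, on the other side of N4, is a methylene end with the formal negative charge. Now the alkene `[CH2:7]=[CH:1]OC(C)=O`: C1 carries one hydrogen and an acetoxy group, bound through its oxygen, and C7 is a bare methylene end. Which atoms meet? You pair C9 with C1 and C5 with C7, and these are the two bonds that form, C9-C1 and C5-C7. C1-C7 drops to a single bond, and so does N4-C9. What is new in the product `CC(=O)O[C@H:1]1[CH2:7][CH2:5][N:4](C)[C@H:9]1C(C)=O`? You now have a neutral five-membered ring of N4, C5, C7, C1 and C9; the acetoxy group stands on C1, the acetyl group on the neighbouring C9, and the methyl group on N4. Gas phase, electronic energies, barriers from the separated molecules; the geometries come from B3LYP-D3(BJ)/def2-SVP. The path computed for this step runs through the exo saddle point. Between B3LYP/def2-SVP and B3LYP-D3(BJ)/def2-SVP this step's barrier moves by -12.0 kcal/mol: from 17.9 kcal/mol to 5.9 kcal/mol. In its class 170 steps are computed alike, median move -9.2 kcal/mol; eight of ten are found in the span from -10.6 kcal/mol to -7.5 kcal/mol: this step lies under the lower end of that span. Take the barrier at B3LYP/def2-SVP of a next step computed alike and add the median of its class; the barrier at B3LYP-D3(BJ)/def2-SVP should lie within 1.7 kcal/mol of that: no fewer than eight of ten counted steps lay within the allowance. By themselves this step's two barriers differ by 12.0 kcal/mol; counting the median in, the sum is 8.7 kcal/mol, the distance 2.8 kcal/mol: outside the allowance. This step is one of the 170 steps counted.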